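Start with the ring of atoms in which the bonds change, and for that you need the reaction as drawn: `COC(=O)[CH:2]=[N+:5]=[N-:8].c1coc([C:6]#[CH:7])n1>>COC(=O)[C@H:2]1[N:5]=[N:8][C:6](c2ncco2)=[CH:7]1`. As drawn, from left to right, this step is a 1,3-dipolar cycloaddition of a diazo compound to an alkyne. At the saddle point the reacting atoms form a ring of five: C2, N5, N8, C6 and C7.

Which molecule brings which atoms? The diazo compound `COC(=O)[CH:2]=[N+:5]=[N-:8]` brings the chain C2, N5, N8. The alkyne `[CH:7]#[C:6]c1ncco1` brings C6 and C7, joined by the triple bond.

What sits on these atoms? C2 carries one hydrogen and the methyl ester group, attached through its carbonyl carbon. At the saddle point that carbonyl group is s-trans: its oxygen lies on the side of its bond to C2 away from the double bond C2-N5. N5 is the middle atom of the diazo unit and has a formal positive charge. N8 is the end atom and has a formal negative charge. Neither nitrogen carries a substituent. On the alkyne, C7 is the terminal carbon and carries one hydrogen. C6 carries the oxazole ring, bonded through the ring carbon that stands between the ring's oxygen and its nitrogen.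

Now, which bonds form? There are two, C2-C7 and N8-C6. The carbon with the ester group bonds to the terminal alkyne carbon, and the end nitrogen bonds to the carbon with the oxazole ring. And the bonds already in place? C2-N5 drops to a single bond, and C7-C6 drops to a double bond.

Where does that leave you in the product `COC(=O)[C@@H:2]1[CH:7]=[C:6](c2ncco2)[N:8]=[N:5]1`? The new ring runs from C2 through N5, N8, C6 and C7 back to C2, with a double bond between N5 and N8 and another between C6 and C7. Neither of these nitrogens has a formal charge as drawn. C2 now holds its hydrogen, the ester group, N5 and C7, and it is drawn as a stereocentre. C6 still bears the oxazole ring, and C7 still bears its hydrogen.

Counted from the complex of the two partners, the energies are electronic, at B3LYP-D3(BJ)/def2-SVP in the gas phase; how far a bond has come is measured by the share made of its change in Wiberg bond order from end to end of the path. The step has a barrier of 22.0 kcal/mol and a reaction energy of -39.3 kcal/mol. The saddle point in numbers: C2-C7 2.15 Å (bond order 0.35) and N8-C6 2.37 Å (bond order 0.23). 28%: so far, on the mean, the two forming bonds have come at the saddle point; over 277 steps of the class, computed alike, the median is 26%, and the middle eight tenths run from 23% to 29%: this step lies at the upper edge of that span, within a point of its end. Cut in two at their median reaction energy, -44.4 kcal/mol, these steps part so: the more downhill half has its saddle points at a median of 25%, the other half at 28%: in this class the bonds have come less far at the saddle points of the more downhill steps; this step is of the less downhill half. Taken class by class, 167 classes computed alike: the classes' saddle points lie at a median of 26% in the third with the most downhill median reaction energies (-107.9 kcal/mol to -35.0 kcal/mol), 39% in the middle third, 51% in the third at the uphill end (-7.8 kcal/mol to +38.4 kcal/mol); this step's class, at -44.4 kcal/mol, belongs to the first third; for related steps textbooks know this direction, the more downhill the earlier the saddle point, as the Hammond postulate. On a next step of this step's class allow for 3 points to either side of the class's median: eight of ten or more of its steps lie within that; less far the more downhill that next step is.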